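Which bonds change in the step `CC(C)/[CH:5]=[CH:9]/[CH2:8][S@:1](C)=[O:3]>>CC(C)[C@@H:5]([CH:9]=[CH2:8])[O:3][S:1]C`, how far does its computed barrier shift, and what margin does that leave for a further step of its class? In the reactant, S1 bears a methyl group and O3 and is bonded to the methylene carbon C8; next to C8 stands the alkene carbon C9, double-bonded to C5, which carries an isopropyl group. The step drawn here, read from left to right, is a [2,3]-sigmatropic rearrangement of an allylic sulfoxide or selenoxide (the Mislow-Evans type). The new bond C5-O3 forms and C8-S1 breaks. C5-C9 drops to a single bond, C9-C8 rises to a double bond, and S1-O3 drops to a single bond. In the product, O3 joins S1 to C5, which bears the isopropyl group, a vinyl group built from C9 and C8, and a hydrogen. At the saddle point the reacting atoms S1, O3, C5, C9 and C8 form a ring of five atoms. All barriers rest on electronic energies from B3LYP-D3(BJ)/def2-SVP; each barrier stands above the reactant at its lowest located minimum; nothing was optimised in a solvent model: the gas-phase geometries are kept, and the energy in such a model is computed on them as they are. In the gas phase this step's barrier is 12.1 kcal/mol; in a conductor-like polarizable continuum model of acetonitrile it is 15.5 kcal/mol, and the shift is +3.4 kcal/mol. Among the steps counted for the class, 157 in all, a median shift of +2.8 kcal/mol is found, and a span of +1.9 kcal/mol to +3.4 kcal/mol for eight of ten; this step, itself counted, lies at the upper edge of that span. Where a further step of this class comes in, to get the barrier in the conductor-like model of acetonitrile, add 2.8 kcal/mol to the one in the gas phase, the margin being 0.9 kcal/mol, the span's greatest distance from the median; the margin speaks of the shift alone and leaves open whether the continuum model is right. On the present step 12.1 kcal/mol plus 2.8 kcal/mol comes out at 14.9 kcal/mol, while the conductor-like model of acetonitrile gives 15.5 kcal/mol, a distance of 0.6 kcal/mol, inside the margin; the barrier in the gas phase, left as it is, lies 3.4 kcal/mol from the value computed in the conductor-like model of acetonitrile. This step's gas-phase barrier is better taken from ωB97M-V/def2-TZVP, which on the same geometries gives 25.5 kcal/mol.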